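I start with what is drawn. The dipole is `C=C[C:3]#[N+:1][O-:7]`: a vinyl group sits on C3, then come N1 and O7, with the formal charges on nitrogen and oxygen. The other molecule is `C[C:8]1=[CH:4]CCCC1=O`, a six-membered ring. C8 bears a methyl group and is joined to the ketone carbon. C4 bears one hydrogen. The product is `C=C[C:3]1=[N:1][O:7][C@H:4]2CCCC(=O)[C@@:8]12C`. Two new bonds are needed: C3-C8 forms and O7-C4 forms. C8-C4 drops to a single bond, and C3-N1 drops from a triple to a double bond. C8 ends up with four carbon neighbours.

How high is the climb? The forecaster reasoned that the vinyl group on C3 delocalises the dipole and makes it slightly less reactive. It thought that the ketone makes the alkene poor in electrons, which should suit a nitrile oxide. The forecaster judged that the quaternary centre made at C8 and the loss of enone conjugation would push the barrier toward the upper side of the usual range. For the reaction energy, the forecaster argued that trading two pi components for two sigma bonds should release much energy. It expected the lost conjugation and the quaternary centre to take some of that back.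

Now I need a convention: what follows is electronic energy at ωB97M-V/def2-TZVP on geometries from B3LYP-D3(BJ)/def2-SVP in the gas phase wherever nothing else is named, with each barrier counted from the separated molecules. For the saddle point, a ring of five reacting atoms, the calculation finds an 11.1 kcal/mol barrier in electronic energy above the separated molecules at ωB97M-V/def2-TZVP//B3LYP-D3(BJ)/def2-SVP in the gas phase. The blind forecast of 14.0 kcal/mol for the barrier in electronic energy above the separated molecules at ωB97M-V/def2-TZVP//B3LYP-D3(BJ)/def2-SVP in the gas phase was 2.9 kcal/mol too high. Across the whole step I get a reaction energy in electronic energy between the separate, relaxed molecules of the two sides at ωB97M-V/def2-TZVP//B3LYP-D3(BJ)/def2-SVP in the gas phase that comes to -46.3 kcal/mol. On that energy, the blind forecast of -38.0 kcal/mol for the reaction energy in electronic energy between the separate, relaxed molecules of the two sides at ωB97M-V/def2-TZVP//B3LYP-D3(BJ)/def2-SVP in the gas phase was 8.3 kcal/mol too high.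

From where do I count? The two partners can form a complex, and that is a second zero. The same saddle point then shows an 18.8 kcal/mol barrier in electronic energy above the complex of the two partners at ωB97M-V/def2-TZVP//B3LYP-D3(BJ)/def2-SVP in the gas phase. At the level of the geometry itself, counted from the complex of the two partners the barrier in electronic energy at B3LYP-D3(BJ)/def2-SVP in the gas phase is 9.9 kcal/mol higher than counted from the separated molecules. The depth of the complex is no sharp number here: in a double-zeta basis close partners borrow each other's basis functions, and that lowers both the complex and the transition state by a few kcal/mol against the separated molecules.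

Next I change the level and leave the geometries alone. Side by side: keeping the structures of the saddle point and of the minima on both sides as B3LYP-D3(BJ)/def2-SVP gave them, the barrier in electronic energy above the separated molecules in the gas phase is 6.7 kcal/mol at B3LYP-D3(BJ)/def2-SVP, 10.3 kcal/mol at B3LYP-D3(BJ)/def2-TZVP, 11.8 kcal/mol at M06-2X/6-311+G(d,p), 7.1 kcal/mol at PBE0-D3(BJ)/def2-SVP and 11.1 kcal/mol at ωB97M-V/def2-TZVP. I take the shifts one at a time. With the other functional in the same basis, going from B3LYP-D3(BJ)/def2-SVP to PBE0-D3(BJ)/def2-SVP//B3LYP-D3(BJ)/def2-SVP, in electronic energy in the gas phase, moves the barrier, counted from the separated molecules, by 0.4 kcal/mol, which counts as about the same. With the triple-zeta basis, going from B3LYP-D3(BJ)/def2-SVP to B3LYP-D3(BJ)/def2-TZVP//B3LYP-D3(BJ)/def2-SVP, in electronic energy in the gas phase, raises the barrier, counted from the separated molecules, by 3.6 kcal/mol. And finally, going from B3LYP-D3(BJ)/def2-SVP to M06-2X/6-311+G(d,p)//B3LYP-D3(BJ)/def2-SVP, in electronic energy in the gas phase, raises the barrier, counted from the separated molecules, by 5.1 kcal/mol.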